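In the reaction as drawn, `N#C[C:4]1=[CH:3][CH:6]=[CH:7]C1.C[CH:9]=[O:1]>>C[C@H:9]1[C@@H:7]2C[C@@:4](C#N)([CH:3]=[CH:6]2)[O:1]1`, a cyano group sits on C4, one terminus of the diene, and a methyl group sits on C9, the carbonyl carbon of the aldehyde. The step drawn here, read from left to right, is a hetero-Diels-Alder reaction of a diene with a heterodienophile. The diene `N#C[C:4]1=[CH:3][CH:6]=[CH:7]C1` is a cyclopentadiene, a five-membered carbon ring. It holds a double bond between C4 and C3 and a second one between C6 and C7, with a single bond between C3 and C6. A methylene carbon links C4 and C7 in the ring. Besides this methylene carbon, C4 carries the cyano group, whereas C7 carries a hydrogen; C3 and C6 each carry a hydrogen as well. The heterodienophile `C[CH:9]=[O:1]` is acetaldehyde, in which C9 bears the methyl group and a hydrogen and is double-bonded to O1. Two bonds form: the new bond C7-C9 links the hydrogen-bearing diene terminus to the carbonyl carbon, and the new bond C4-O1 links the cyano-bearing terminus to the carbonyl oxygen. Within the diene, C3-C4 drops to a single bond, C7-C6 drops to a single bond, and C6-C3 rises to a double bond. In the aldehyde part, C9-O1 drops to a single bond. The product `C[C@@H:9]1[O:1][C@:4]2(C#N)[CH:3]=[CH:6][C@H:7]1C2` is bicyclic: three bridges now link C4 and C7, namely the methylene carbon, the two-carbon unit of C3 and C6, and the two-atom unit of O1 and C9. C4 now bears the cyano group and O1 on the same carbon, and the drawn product has a defined configuration at C4, C7 and C9. Geometries from B3LYP-D3(BJ)/def2-SVP; on them electronic energies in the gas phase, barriers from the separated molecules. From B3LYP-D3(BJ)/def2-SVP to B3LYP-D3(BJ)/def2-TZVP this step's barrier goes from 22.3 kcal/mol to 26.0 kcal/mol: by +3.7 kcal/mol. Among the 638 steps of its class computed alike the median move is +3.9 kcal/mol; between +3.0 kcal/mol and +4.9 kcal/mol lie eight of ten: this step lies inside that span. Add the class's median to a barrier at B3LYP-D3(BJ)/def2-SVP: in eight of ten or more of these steps the sum lay within 1.0 kcal/mol of the barrier at B3LYP-D3(BJ)/def2-TZVP; on a next step of the class allow for as much. For this step the sum is 26.2 kcal/mol and the barrier at B3LYP-D3(BJ)/def2-TZVP 26.0 kcal/mol: 0.2 kcal/mol apart, within the allowance.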